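Right, the drawing comes before anything else: `CC[C:1]#[N+:8][O-:4].C[N:9]=[CH2:7]>>CC[C:1]1=[N:8][O:4][CH2:7][N:9]1C`. C1 carries an ethyl group and is triple-bonded to N8. N8 carries a positive charge and is bonded to O4, which carries a negative charge. On the other partner, N9 carries a methyl group and is double-bonded to C7, a methylene end. As drawn, from left to right, this step is a 1,3-dipolar cycloaddition of a nitrile oxide to an imine. Two bonds form: C1-N9 and O4-C7. N9-C7 drops to a single bond. C1-N8 is drawn triple on the left and double on the right. The product as drawn has a ring of five atoms.

That settles the connections. Now the open questions. How high is the barrier? What happens to that number when I change the kind of energy? What happens when I keep the structures and change the method? Where does the step end?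

I need a convention now. Energies are given in electronic energy at ωB97M-V/def2-TZVP//B3LYP-D3(BJ)/def2-SVP in the gas phase and a barrier is counted from the separated molecules, unless something else is named. My starting point is a barrier that comes to 10.9 kcal/mol above the separated molecules, in electronic energy at ωB97M-V/def2-TZVP//B3LYP-D3(BJ)/def2-SVP in the gas phase.

I stay with this one saddle point and move through the kinds of energy. Zero-point energy comes in next. That step of the ladder gives a barrier that comes to 12.0 kcal/mol above the separated molecules, in electronic energy with zero-point energy at ωB97M-V/def2-TZVP//B3LYP-D3(BJ)/def2-SVP in the gas phase. Enthalpy is my next stop. I note a barrier that comes to 11.4 kcal/mol above the separated molecules, in enthalpy at ωB97M-V/def2-TZVP//B3LYP-D3(BJ)/def2-SVP in the gas phase.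

Now free energy. The free energy of activation is the difference in free energy between the saddle point and the starting molecules, and it is the quantity that enters a rate constant. The calculation arrives at a barrier that comes to 23.8 kcal/mol above the separated molecules, in free energy (harmonic, 1 atm) at ωB97M-V/def2-TZVP//B3LYP-D3(BJ)/def2-SVP in the gas phase. Next I change the treatment of the low modes and keep the standard state. I get a barrier that comes to 24.2 kcal/mol above the separated molecules, in free energy (low modes after Grimme, 1 atm) at ωB97M-V/def2-TZVP//B3LYP-D3(BJ)/def2-SVP in the gas phase. Then I change the standard state and keep those low modes. This is the entry I carry forward: a barrier that comes to 22.3 kcal/mol above the separated molecules, in free energy (low modes after Grimme, 1 M) at ωB97M-V/def2-TZVP//B3LYP-D3(BJ)/def2-SVP in the gas phase. I go back to the plain treatment of the modes, with the new standard state kept. That leaves a barrier that comes to 21.9 kcal/mol above the separated molecules, in free energy (harmonic, 1 M) at ωB97M-V/def2-TZVP//B3LYP-D3(BJ)/def2-SVP in the gas phase.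

On to the methods. I hold the structures still. In the calculation, keeping the structures of the saddle point and of the minima on both sides as B3LYP-D3(BJ)/def2-SVP gave them, the barrier in electronic energy above the separated molecules in the gas phase is 7.1 kcal/mol at B3LYP-D3(BJ)/def2-SVP, 7.3 kcal/mol at PBE0-D3(BJ)/def2-SVP, 9.5 kcal/mol at PBE0-D3(BJ)/def2-TZVP, 13.0 kcal/mol at ωB97X-D/def2-TZVP and 10.9 kcal/mol at ωB97M-V/def2-TZVP. I take the shifts one at a time. Set against B3LYP-D3(BJ)/def2-SVP, PBE0-D3(BJ)/def2-SVP//B3LYP-D3(BJ)/def2-SVP moves the barrier, counted from the separated molecules, by 0.2 kcal/mol: the two values count as about the same; both barriers are in electronic energy in the gas phase. Next method. Set against B3LYP-D3(BJ)/def2-SVP, PBE0-D3(BJ)/def2-TZVP//B3LYP-D3(BJ)/def2-SVP raises the barrier, counted from the separated molecules, by 2.4 kcal/mol; both barriers are in electronic energy in the gas phase. One more. Set against B3LYP-D3(BJ)/def2-SVP, ωB97X-D/def2-TZVP//B3LYP-D3(BJ)/def2-SVP raises the barrier, counted from the separated molecules, by 5.9 kcal/mol; both barriers are in electronic energy in the gas phase.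

Last question: where does the step lead? The step has a reaction energy of -33.9 kcal/mol between the minima at the two ends of the path, in electronic energy at B3LYP-D3(BJ)/def2-SVP in the gas phase. It also has a reaction energy of -40.8 kcal/mol between the minima at the two ends of the path, in electronic energy at ωB97M-V/def2-TZVP//B3LYP-D3(BJ)/def2-SVP in the gas phase.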